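In `COC[C:4]1=[CH:7][C@@H:1](C)[S:8](=O)(=O)[CH2:5]1>>COC[C:4](/[CH:7]=[CH:1]\C)=[CH2:5].O=[S:8]=O`, C1-S8 breaks and C5-S8 breaks, C1-C7 rises to a double bond, C4-C5 rises to a double bond, and C7-C4 drops to a single bond.

The step drawn here, read from left to right, is a cheletropic loss of sulfur dioxide from a 3-sulfolene to a diene.

What is the reactant? It is a cyclic sulfone with a five-membered ring of four carbons and one sulfur. Going round the ring, the atoms run S8, C1, C7, C4, C5 and back to S8. The only carbon-carbon double bond of the ring joins C7 and C4. S8 bears two oxygens, each doubly bonded, and its two ring bonds go to C1 and C5.

What sits at the reacting atoms? C1 is a stereocentre and holds a hydrogen and a methyl group besides its ring bonds to S8 and C7. C7 bears one hydrogen. C4 bears the longer side chain of the ring, a methoxymethyl group, in which a methylene carbon is joined to an oxygen that carries a methyl group. C5 is a ring methylene that stands between S8 and C4.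

What is new on the right-hand side? The ring is gone, and the carbon product is an open-chain diene with its double bonds at C1-C7 and C4-C5. C5 is now a terminal methylene, and C1 has lost its stereocentre; across its new double bond, the methyl group on C1 and the atom C4 are drawn cis. S8 leaves with its two oxygens as sulfur dioxide.

Counted from the reactant at its lowest located minimum: electronic energies, gas phase, geometries from B3LYP-D3(BJ)/def2-SVP throughout. Between B3LYP-D3(BJ)/def2-SVP and ωB97M-V/def2-TZVP this step's barrier moves by +16.5 kcal/mol: from 20.8 kcal/mol to 37.3 kcal/mol. Over 477 steps of the class, computed alike, that change has a median of +14.2 kcal/mol; its middle eight tenths run from +13.2 kcal/mol to +15.4 kcal/mol: this step lies over the upper end of that span. What to allow for on a next step of this class computed alike: 1.2 kcal/mol around the barrier at B3LYP-D3(BJ)/def2-SVP with the class's median added, as in eight of ten or more of these steps. For this step the sum did not come within the allowance: 35.0 kcal/mol, 2.3 kcal/mol from its barrier at ωB97M-V/def2-TZVP.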